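Student: Which bonds change when this sulfur ring opens, and what value goes with that step?

Tutor: Read the groups off the drawing, `C[C:3]1(C)[CH:5]=[CH:8][C:6](c2ccc([N+](=O)[O-])cc2)=[CH:1][S:2]1>>C[C:3](C)=[CH:5]/[CH:8]=[C:6](/c1ccc([N+](=O)[O-])cc1)[CH:1]=[S:2]`. C3, the saturated ring carbon, carries two methyl groups and is bonded to the sulfur, S2. The other ring carbon on sulfur is C1, which carries one hydrogen and is bonded to C6, and C6 carries a para-nitrophenyl group. C5 and C8, the remaining ring carbons, carry one hydrogen each.

The step drawn here, read from left to right, is a six-electron ring opening of a 2H-thiopyran, in which the bond from sulfur to the saturated ring carbon breaks, to an open-chain thiocarbonyl compound with a cis middle double bond.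

On the left stands the six-membered ring, made of S2, C3, C5, C8, C6 and C1. On the right stands an open chain of those same six atoms, with S2 at one end and C3 at the other. The two sides are isomers, one molecule on each. S2-C3 breaks, and it is the one bond gone from the drawing. No bond joins two atoms that were apart on the left, so the new features of the product are double bonds. S2-C1 rises to a double bond, C6-C1 drops to a single bond, C8-C6 rises to a double bond, C5-C8 drops to a single bond and C3-C5 rises to a double bond. Sulfur ends as the terminal atom of the thiocarbonyl group, bonded to C1 alone. C3 ends as an alkene carbon bearing its two methyl groups.

A reaction energy here is the product side's energy less the reactant side's, taken between the reactant and the product, each at its lowest located minimum; in this class one molecule becomes another; everything here is at B3LYP-D3(BJ)/def2-SVP in the gas phase, the geometries and harmonic frequencies too. This step has an electronic reaction energy of 13.7 kcal/mol; with zero-point energy it stands at 12.6 kcal/mol: a correction of -1.1 kcal/mol. Every vibration keeps some energy even at absolute zero, its zero-point energy; as many molecules leave as entered, and what changes is how stiff the vibrations are. Over all 14,077 computed steps in which one molecule becomes another, whatever their class, none larger than 26 non-hydrogen atoms, around a median of 0.0 kcal/mol, four in five of the corrections lie from -0.9 kcal/mol to +1.8 kcal/mol; so a step of no known class is estimated by its electronic reaction energy unchanged, with 1.8 kcal/mol as the margin. Among 290 counted steps of this class the median correction is -1.0 kcal/mol; -1.2 kcal/mol to -0.8 kcal/mol holds four in five; the step told here stands inside that range. For a further step of the class: take 1.0 kcal/mol off its electronic reaction energy to obtain the one with zero-point energy; margin 0.2 kcal/mol (how far that range reaches from its median); a margin here is on the correction alone, not on the reaction energy's own accuracy. On this step the coarser rule adds nothing: 13.7 kcal/mol against 12.6 kcal/mol computed, 1.1 kcal/mol apart, inside the coarser rule's margin of 1.8 kcal/mol. Worked with the class's median, 13.7 kcal/mol less 1.0 kcal/mol comes to 12.7 kcal/mol, 0.1 kcal/mol from the computed 12.6 kcal/mol, inside the class's margin of 0.2 kcal/mol; here the class's rule comes nearer.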